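The forecaster pictured a methyl group passing between two nitrogens in `CC[CH:5]([NH:9][CH3:6])[N:7](C)C>>C[N:7](C)[CH3:6].[H]/[N:9]=[CH:5]\CC`. As drawn, C5 carries an ethyl group and two nitrogens. N9 bears a hydrogen and the methyl carbon C6, and N7 bears two further methyl groups. On the product side C6 sits on N7, and C5 and N9 share a double bond. In this step C6-N7 forms, N9-C6 breaks, C5-N7 breaks, and C5-N9 rises to a double bond. The reacting atoms form a ring of four atoms: C5, N9, C6 and N7.

What can be judged from this alone? Take the barrier. The forecaster reasoned that the methyl carbon should be attacked from the side opposite its departing bond. It reasoned that the small ring would force the entering and leaving nitrogens to an angle far from linear, and that the carbon could reach no clean trigonal bipyramid. The forecaster judged this geometric penalty to be the dominant factor. N7 with its two methyl groups should be a good partner and a good leaving group, and the ethyl group and the lone pair on N9 should lend the forming double bond some support. The forecaster expected these substituents to soften the barrier only a little.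

What of the lengths? Both breaking bonds should be stretched at the transition state. C5-N7 should stretch the more, since the forecaster reasoned that it would weaken soonest as N7 swung toward C6. N9-C6 should stretch somewhat less, with the methyl group expected to stay between the two nitrogens at intermediate distances. And the look of the saddle point? The forecaster reasoned that the reaction would be close to thermoneutral overall, and that the transition state should therefore be central.

How high, then, is the saddle point? The terms have to be fixed before any figure means anything: barriers are counted from the minimum at the reactant end of the path; unless something else is named they are given in electronic energy, in the gas phase, at ωB97M-V/def2-TZVP//B3LYP-D3(BJ)/def2-SVP. In the calculation, the barrier in electronic energy above the minimum at the reactant end of the path in the gas phase, always with the saddle point and the minima on both sides as optimised at B3LYP-D3(BJ)/def2-SVP, comes to 87.3 kcal/mol at B3LYP-D3(BJ)/def2-SVP, 89.8 kcal/mol at M06-2X/def2-TZVP and 88.2 kcal/mol at ωB97M-V/def2-TZVP. The blind forecast of 55.0 kcal/mol for the barrier in electronic energy above the minimum at the reactant end of the path at ωB97M-V/def2-TZVP//B3LYP-D3(BJ)/def2-SVP in the gas phase was 33.2 kcal/mol too low. And what separates the two ends of the path? The computed step comes with a reaction energy in electronic energy between the minima at the two ends of the path at ωB97M-V/def2-TZVP//B3LYP-D3(BJ)/def2-SVP in the gas phase that comes to 9.9 kcal/mol. At this level and between these minima, the step is more uphill than the nearly thermoneutral one that the forecaster expected.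

Now the geometry, and the departing methyl group needs to be located. The path takes its contact from an N9-C6 distance of 1.45 Å at the reactant end of the path to an N9-C6 distance of 2.27 Å at the transition state. The forecast of 1.95 Å for N9-C6 was 0.32 Å too short. The next distance to ask about belongs to the other breaking bond. The optimised structures have a C5-N7 distance of 1.46 Å at the reactant end of the path and a C5-N7 distance of 1.50 Å at the transition state. The forecast of 2.15 Å for C5-N7 was 0.65 Å too long. The bond that forms still needs its numbers: the computed path has a C6-N7 distance of 2.02 Å and a C6-N7 distance of 1.45 Å at the product end of the path.

What remains is the look of the saddle point, and for that a measure of bonding is needed: the bond orders are of Wiberg's kind, in the IAO basis and the charges are IAO charges, at B3LYP-D3(BJ)/def2-SVP. The saddle point shows a bond order of 0.46 for C6-N7 at the transition state, a bond order of 0.45 for N9-C6 and a bond order of 0.90 for C5-N7. Its fourth reacting bond has a bond order of 1.12 for C5-N9. How far has each bond come? C6-N7 has made 45% of its change in bond order, and N9-C6 has made 57% of its change in bond order. C5-N7 has made 9% of its change in bond order. On average the three forming and breaking bonds stand at 37% of their change in bond order. Does the charge on the nitrogens move as well? Across this stretch of the path, -0.40 e on N9 at the reactant end of the path becomes -0.66 e on N9 at the transition state. Likewise, -0.24 e on N7 at the reactant end of the path becomes -0.08 e on N7 at the transition state. Along the path the bonds change in one stage. One question remains, the position of the saddle point: the blind forecast that the transition state would be central does not hold: the saddle point is early.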